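What would strike someone who sees only the two drawn structures? The forecaster thought of a migration of one ring carbon across a chain of three others. The starting compound `C[C:9]1=[C:2](O)C=[CH:1][C:7]1=O` is a ring of five carbon atoms. C7 carries the carbonyl oxygen, C9 carries a methyl group, and C2 carries the hydroxyl group. The outcome `C[C:9](=[C:7]=O)[C:2]1(O)C=[CH:1]1` holds a ring of three carbon atoms with a ketene unit attached to it.

Which bonds have to change? C7-C1 breaks, and C2-C1 forms. C7-C9 rises to a double bond, and C2-C9 drops to a single bond. C1, C7, C9 and C2 are the four reacting atoms, and they make up a ring of four at the transition state.

How costly should this be? The forecaster reasoned that the three-membered ring and the ketene would lie above the conjugated five-membered ring in energy. It reasoned that the hydroxyl and methyl groups could offer some help, and that this help would leave the main cost in place. The barrier was therefore expected to be high.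

Where on the path should the transition state lie? The forecaster argued that a product of high energy should pull the transition state toward itself. It pictured C1 bridging C7 and C2, with the old bond expected to be largely gone and the new one expected to be under construction. The forming distance was guessed to be the shorter of the two, and the breaking distance was guessed to be stretched beyond it.

What geometry does the calculation find? The saddle point has C2-C1 at 1.88 Å and C7-C1 at 2.44 Å at the transition state, and it carries a single imaginary frequency of 485i cm-1. For reference, the calculation gives C7-C1 measuring 1.53 Å at the reactant end of the path and C2-C1 measuring 1.49 Å at the product end of the path.

How far have the two bonds changed? A word on terms: by bond order is meant the Wiberg bond order in the IAO basis, by charge the IAO charge, at B3LYP-D3(BJ)/def2-SVP. The calculation gives a C2-C1 bond order of 0.51 at the transition state and a C7-C1 bond order of 0.17. In terms of progress, C7-C1 stands at 82% of its change in bond order, while C2-C1 stands at 53% of its change in bond order. As for the sequence, along the path C7-C1 changes before C2-C1, and the path runs in one stage.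

What of the other two bonds of the four-membered ring? The calculation gives a C7-C9 bond order of 1.56 at the transition state and a C2-C9 bond order of 1.06.

How high is the climb? On conventions, energies are given in electronic energy at ωB97M-V/def2-TZVP//B3LYP-D3(BJ)/def2-SVP in the gas phase, unless something else is named, and a barrier is counted from the minimum at the reactant end of the path. The calculation gives a barrier of 78.6 kcal/mol in electronic energy above the minimum at the reactant end of the path at ωB97M-V/def2-TZVP//B3LYP-D3(BJ)/def2-SVP in the gas phase. For the step as a whole it gives a reaction energy of 54.1 kcal/mol in electronic energy between the minima at the two ends of the path at ωB97M-V/def2-TZVP//B3LYP-D3(BJ)/def2-SVP in the gas phase. Across the three methods, the same saddle point gives a barrier in electronic energy above the minimum at the reactant end of the path in the gas phase of 79.1 kcal/mol at B3LYP-D3(BJ)/def2-SVP, 78.5 kcal/mol at M06-2X/def2-TZVP and 78.6 kcal/mol at ωB97M-V/def2-TZVP.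

What became of the guesses, one at a time? On the position along the path: the blind forecast that the transition state would be late holds: this is a late transition state. On the forming bond: the blind forecast of 1.85 Å for C2-C1 at the transition state came out 0.03 Å too short, which counts as a hit. On the breaking bond: the forecast of 2.05 Å for C7-C1 came out 0.39 Å too short. On the energy: the blind forecast of 50.0 kcal/mol for the barrier in electronic energy above the minimum at the reactant end of the path at ωB97M-V/def2-TZVP//B3LYP-D3(BJ)/def2-SVP in the gas phase came out 28.6 kcal/mol too low.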